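A: The forecaster saw only the drawn structures, the list of bonds that change, the method and the medium. It saw no number from the calculation. The reactant is `CC(C)=[C:5]1[CH:3]=[C:4](C)O[CH2:6]1`, the product `CC(C)=[C:5]=[CH:3][C:4]1(C)O[CH2:6]1`.

B: What can anyone read off those drawings?

A: In the reactant C6 is a ring methylene group bonded to the oxygen and to C5, and C5 carries the exocyclic isopropylidene group. C4 carries a methyl group and the oxygen. In the product C6 is bonded to C4, so a three-membered ring with oxygen replaces the five-membered one. C4-C6 forms and C6-C5 breaks. C3-C5 rises to a double bond, and C4-C3 drops to a single bond. The reacting atoms C4, C3, C5 and C6 make a ring of four at the saddle point.

B: How did the forecaster get from there to a position for the transition state?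

A: The forecaster judged the product to be much less comfortable than the reactant. It reasoned that a small ring and a cumulated pair of double bonds replace a five-membered ring with a conjugated diene. The transition state should therefore lie toward the product side.

B: And the height?

A: The forecaster argued that the oxygen lone pair could support positive character on C6 as the old bond stretches. It thought that the three-carbon frame would take up the compensating character. That was expected to keep the barrier below that of a plain hydrocarbon shift of this kind. The forecaster pictured the reaction energy as the main part of the barrier.

B: The two distances?

A: The forecaster expected C6 to bridge the frame unevenly, with the breaking bond expected to be the longer of the two.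

B: Then the saddle point itself. What are the distances?

A: The calculation gives 1.99 Å for C4-C6 and 2.57 Å for C6-C5 at the transition state.

B: And how far has each bond changed?

A: A definition comes with that: by bond order is meant the Wiberg bond order in the IAO basis, by charge the IAO charge, at B3LYP-D3(BJ)/def2-SVP on the data set's geometries. The calculation gives C4-C6 with a bond order of 0.53 at the transition state and C6-C5 with a bond order of 0.23. On the shares of change: C4-C6 stands at 54% of its change in bond order, and C6-C5 stands at 78% of its change in bond order.

B: The two flanking bonds?

A: The calculation gives C3-C5 with a bond order of 1.72 and C4-C3 with a bond order of 1.20.

B: Now the energies. What is the convention?

A: For the energies, what follows is electronic energy at B3LYP-D3/TZVP in the gas phase wherever nothing else is named, with each barrier counted from the reactant as the data set optimised it on its own. The RGD1 data set gives the energies, at B3LYP-D3/TZVP; ours, on the set's geometries, are the bond orders and charges, at B3LYP-D3(BJ)/def2-SVP; the set assigned the saddle point to this reaction with a trained classifier, and it reports no path followed from it at a DFT level. The calculation gives a barrier of 91.4 kcal/mol in electronic energy at B3LYP-D3/TZVP in the gas phase (above the reactant as the data set optimised it on its own).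

B: And the two sides against each other?

A: The calculation gives a reaction energy of 38.0 kcal/mol in electronic energy at B3LYP-D3/TZVP in the gas phase (between the molecules of the two sides, each as the data set optimised it on its own). For the way back it gives a reverse barrier of 53.5 kcal/mol in electronic energy at B3LYP-D3/TZVP in the gas phase (above the product as the data set optimised it on its own). At this level the reaction energy is the smaller part of the forward barrier, not the main part as the forecaster pictured.

B: Item by item, then. The position?

A: On the position: the blind forecast that the transition state would be late holds: this is a late transition state.

B: The forming bond?

A: On C4-C6: the blind forecast of 2.05 Å for C4-C6 at the transition state was 0.06 Å too long, which counts as a hit.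

B: The breaking bond?

A: On C6-C5: the forecast of 2.30 Å for C6-C5 was 0.27 Å too short.

B: And the barrier?

A: On the barrier: the blind forecast of 48.0 kcal/mol for the barrier in electronic energy at B3LYP-D3/TZVP in the gas phase (above the reactant as the data set optimised it on its own) was 43.4 kcal/mol too low.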